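The starting structure, `C[Si](C)(C)O[C:2]([O:7][CH2:4][CH:1]=[CH2:3])=[CH2:6]`, carries everything that reacts in one chain. C2 bears a trimethylsilyloxy group, a terminal methylene C6 through a double bond, and the ether oxygen O7. O7 is joined to the methylene C4, and C4 to the vinyl unit made of C1 and C3. C6 and C3 are both unsubstituted methylene ends, and C1 bears one hydrogen. The product, `C[Si](C)(C)O[C:2](=[O:7])[CH2:6][CH2:3][CH:1]=[CH2:4]`, is a silyl ester with a terminal alkene. To get there, C6-C3 forms and O7-C4 breaks. Alongside, C2-O7 rises to a double bond, C4-C1 rises to a double bond, C6-C2 drops to a single bond and C1-C3 drops to a single bond. The six reacting atoms close a ring of six atoms at the transition state, and that ring can take two shapes, chair and boat. The bonds that change are the same in both; the paths differ by this shape alone.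

From the structures alone, a forecaster expected that the chair path would have the lower barrier. The forecaster reasoned that the two partial bonds would lie staggered in a chair and eclipsed in a boat. It reasoned further that a boat would bring C1 and C2 close to each other, with repulsion expected between what they carry. The forecaster thought that no substituent at the ring ends and no cyclic constraint would force a boat here. The silyloxy group on C2 was expected to discriminate only weakly between the two shapes. The forecaster argued that the ring oxygen and the ketene acetal unit would shrink the gap relative to all-carbon cases, yet it expected a clear gap to remain.

As to conventions, what follows is electronic energy at ωB97M-V/def2-TZVP on geometries from B3LYP-D3(BJ)/def2-SVP in the gas phase wherever nothing else is named, with each barrier counted from the reactant at its lowest located minimum. On which shape comes out below the other, the blind forecast that the chair path would have the lower barrier holds: the barrier in electronic energy above the reactant at its lowest located minimum at ωB97M-V/def2-TZVP//B3LYP-D3(BJ)/def2-SVP in the gas phase on the chair path, 25.2 kcal/mol, is lower than that on the boat path, 28.1 kcal/mol. For the size of the separation, the blind forecast of 5.0 kcal/mol for the gap by which the chair path would lie below the other, both barriers taken in electronic energy above the reactant at its lowest located minimum at ωB97M-V/def2-TZVP//B3LYP-D3(BJ)/def2-SVP in the gas phase, came out 2.1 kcal/mol too large.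

Stated directly from the two saddle points, the barrier in electronic energy above the reactant at its lowest located minimum at ωB97M-V/def2-TZVP//B3LYP-D3(BJ)/def2-SVP in the gas phase of the boat path lies 2.9 kcal/mol above that of the chair path. In the comparison of these two shapes, the chair path is favoured over the boat path, of the paths computed. The geometry's own level gives its own pair of values: the barrier in electronic energy above the reactant at its lowest located minimum at B3LYP-D3(BJ)/def2-SVP in the gas phase on the boat path, 23.1 kcal/mol, is higher than that on the chair path, 21.1 kcal/mol. The two paths end in the same product, and the reaction energy in electronic energy between the separate, relaxed molecules of the two sides at ωB97M-V/def2-TZVP//B3LYP-D3(BJ)/def2-SVP in the gas phase on the chair path, -34.1 kcal/mol, and that on the boat path, -33.7 kcal/mol, are about the same.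

What, then, sets the two transition states apart? For what concerns bond progress and charges, the bond orders are of Wiberg's kind, in the IAO basis and the charges are IAO charges, at B3LYP-D3(BJ)/def2-SVP. The optimised chair saddle point shows lengths of 2.44 Å for C6-C3 and 1.85 Å for O7-C4 at the chair transition state, and O7-C4 is further along than C6-C3 at the chair transition state. The boat saddle point has lengths of 2.52 Å for C6-C3 and 1.88 Å for O7-C4 at the boat transition state, and there too O7-C4 is further along than C6-C3 at the boat transition state. On the position along the path, the transition state is early in both paths. The charge distribution offers no handle for telling the shapes apart: the two paths are about the same in the charge on C6, the charge on O7, the charge on C4 and the charge on C3, all at the transition state. The forming carbon-carbon contact is where a difference appears, for C6-C3 at the boat transition state, 2.52 Å, is longer than that bond at the chair transition state, 2.44 Å. How does the barrier go with the C6-C3 distance at the transition state?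

In this pair the lower barrier in electronic energy above the reactant at its lowest located minimum at ωB97M-V/def2-TZVP//B3LYP-D3(BJ)/def2-SVP in the gas phase goes with the shorter C6-C3 distance at the transition state.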